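The ring of atoms in which the bonds change is read from the reaction as drawn, `C1CC[CH:6]=[N+:3]([O-:4])C1.COC(=O)[C:5]#[N:8]>>COC(=O)[C:5]1=[N:8][C@@H:6]2CCCC[N:3]2[O:4]1`. The step drawn here, read from left to right, is a 1,3-dipolar cycloaddition of a nitrone to a nitrile. At the saddle point the reacting atoms form a ring of five: C6, N3 and O4 from the nitrone, C5 and N8 from the nitrile. In the nitrone, N3 bears a formal positive charge and O4 a formal negative one, while C6 is double-bonded to N3 and carries one hydrogen. In the nitrile, C5 is triple-bonded to N8 and carries the ester group. Two bonds form, C6-N8 and O4-C5. C6-N3 drops to a single bond, and N8-C5, drawn triple on the left, stands as a double bond on the right. The formal charges on N3 and O4 are absent from the product as drawn.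

The saddle point and the minima on both sides were optimised at B3LYP-D3(BJ)/def2-SVP, in the gas phase. Every other level in this discussion is a single point on those geometries. Two questions are open. How high is the barrier at the level of the geometries? And how far does the number differ when the energies are taken at other levels, one basis set and one functional after another? The discussion is confined to this one saddle point and names no level as right.

Throughout, energies are given in electronic energy at B3LYP-D3(BJ)/def2-SVP in the gas phase, unless something else is named, and a barrier is counted from the separated molecules. For the step as drawn, the calculation finds a barrier in electronic energy above the separated molecules at B3LYP-D3(BJ)/def2-SVP in the gas phase that comes to 4.4 kcal/mol. The whole step comes to a reaction energy of -27.7 kcal/mol in electronic energy between the separate, relaxed molecules of the two sides at B3LYP-D3(BJ)/def2-SVP in the gas phase.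

The next level changes the basis set alone. It brings a barrier in electronic energy above the separated molecules at B3LYP-D3(BJ)/6-31G(d)//B3LYP-D3(BJ)/def2-SVP in the gas phase that comes to 3.9 kcal/mol. Its counterpart for the whole step is a reaction energy of -28.1 kcal/mol in electronic energy between the separate, relaxed molecules of the two sides at B3LYP-D3(BJ)/6-31G(d)//B3LYP-D3(BJ)/def2-SVP in the gas phase. In electronic energy in the gas phase, the change from B3LYP-D3(BJ)/def2-SVP to B3LYP-D3(BJ)/6-31G(d)//B3LYP-D3(BJ)/def2-SVP moves the barrier, counted from the separated molecules, by 0.5 kcal/mol, which counts as about the same.

Then functional and basis set change at once. This level yields a barrier in electronic energy above the separated molecules at ωB97M-V/def2-TZVP//B3LYP-D3(BJ)/def2-SVP in the gas phase that comes to 6.2 kcal/mol. For the whole step it has a reaction energy of -29.3 kcal/mol in electronic energy between the separate, relaxed molecules of the two sides at ωB97M-V/def2-TZVP//B3LYP-D3(BJ)/def2-SVP in the gas phase. In electronic energy in the gas phase, the change from B3LYP-D3(BJ)/def2-SVP to ωB97M-V/def2-TZVP//B3LYP-D3(BJ)/def2-SVP raises the barrier, counted from the separated molecules, by 1.8 kcal/mol.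

One level remains, again with its own functional and its own basis set. Here the calculation has a barrier in electronic energy above the separated molecules at ωB97X-D/6-311+G(d,p)//B3LYP-D3(BJ)/def2-SVP in the gas phase that comes to 8.5 kcal/mol. The whole step stands at a reaction energy of -26.6 kcal/mol in electronic energy between the separate, relaxed molecules of the two sides at ωB97X-D/6-311+G(d,p)//B3LYP-D3(BJ)/def2-SVP in the gas phase. In electronic energy in the gas phase, the change from B3LYP-D3(BJ)/def2-SVP to ωB97X-D/6-311+G(d,p)//B3LYP-D3(BJ)/def2-SVP raises the barrier, counted from the separated molecules, by 4.1 kcal/mol.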